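Take a look at what is drawn here, and stay with the drawing for a moment. `[OH+]=C([C:5](Cl)=[CH2:7])/[CH:8]=[CH:6]/Cl>>OC1=[CH:8][C@@H:6](Cl)[CH2:7][C+:5]1Cl` On the left you have a cation, and the positive charge is drawn on an oxygen that carries one hydrogen. That oxygen is double-bonded to a central carbon, and the central carbon has two arms. Follow the one arm: it reaches C5, which bears a chlorine and is double-bonded to C7, a methylene end with two hydrogens. Follow the other arm: it reaches C8, a carbon with one hydrogen, double-bonded to C6, and C6 bears the second chlorine along with one hydrogen. So each arm ends in a carbon of a double bond, and you can see that C7 and C6 are the two ends.

Now go to the right side of the arrow. The molecule there is a five-membered ring. C7 sits between C5 and C6, so C7-C6 is the new bond. C7-C5 drops to a single bond, and C8-C6 drops to a single bond as well. The oxygen is now a hydroxyl group on a ring carbon, that ring carbon is double-bonded to C8, and the positive charge is drawn on C5, which keeps its chlorine. C6 keeps its chlorine too, and it is drawn as a stereocentre. As drawn, from left to right, this step is a Nazarov cyclisation.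

Let us walk along the path from the reactant end to the product end, and you will need two conventions for that. What follows is electronic energy at B3LYP-D3(BJ)/def2-SVP in the gas phase wherever nothing else is named, with each barrier counted from the minimum at the reactant end of the path. Also, by bond order is meant the Wiberg bond order in the IAO basis. The path has a single stage.

Where does the transition state lie? The transition state lies at 50% of the stretch of the path in which the bonds change. And what does C7-C6 look like at that place? 50% into the stretch of the path in which the bonds change, the electronic energy at B3LYP-D3(BJ)/def2-SVP in the gas phase stands at 18.0 kcal/mol above the minimum at the reactant end of the path; C7-C6 is 2.10 Å long (bond order 0.43). How far has the bond change come at the transition state? Judged by how far the bond change has come at the transition state, 43% (under 40% early, over 60% late), the transition state is central; the per cent of the stretch says where it lies on the way, which is another measure.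

How high is the barrier? The climb comes out as a barrier in electronic energy above the minimum at the reactant end of the path at B3LYP-D3(BJ)/def2-SVP in the gas phase that comes to 18.0 kcal/mol, and right beside it stands a barrier in electronic energy above the minimum at the reactant end of the path at ωB97M-V/def2-TZVP//B3LYP-D3(BJ)/def2-SVP in the gas phase that comes to 17.5 kcal/mol.

Now keep your eye on C7-C6 once more. 99% into the stretch of the path in which the bonds change, the electronic energy at B3LYP-D3(BJ)/def2-SVP in the gas phase stands at 3.0 kcal/mol above the minimum at the reactant end of the path; C7-C6 is 1.57 Å long (bond order 0.93). At 99% of that stretch the path is not yet at its end: the energy there lies 4.7 kcal/mol above the minimum at the product end of the path. For the whole step the calculation finds a reaction energy of -1.7 kcal/mol in electronic energy between the minima at the two ends of the path at B3LYP-D3(BJ)/def2-SVP in the gas phase.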